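`CCC/[C:4](C)=[S+:5]/[O-:3].C[C:1]#[CH:2]>>CCC[C@:4]1(C)[S:5][O:3][C:1](C)=[CH:2]1`

`CCC/[C:4](C)=[S+:5]/[O-:3].FC(F)(F)[C:1]#[CH:2]>>CCC[C@:4]1(C)[S:5][O:3][C:1](C(F)(F)F)=[CH:2]1`

The two reactions drawn here belong to one class: read from left to right, each is a 1,3-dipolar cycloaddition of a sulfine (a thiocarbonyl oxide) to an alkyne.

Same in both: the sulfine, whose sulfur S5 is double-bonded to C4 and single-bonded to O3, with the formal plus on S5 and the formal minus on O3. C4 carries a methyl group and a propyl chain, and neither is touched. Same too: the alkyne is terminal, with a hydrogen on C2 and the triple bond C2-C1. The bond changes are shared as well. C4-C2 forms and O3-C1 forms, so two new bonds close the three sulfine atoms onto the two alkyne atoms. No bond is drawn as breaking. C4-S5 drops to a single bond, and C2-C1 goes from triple to double. What differs is one group, and it stands on C1: the methyl member has a methyl group there, the trifluoromethyl member a trifluoromethyl group. C1 is itself a reacting atom, the one that takes on O3, so the varied group sits directly on an atom that gains a bond, while C2 at the other alkyne end keeps its hydrogen. Each product is a neutral five-membered ring running C4, S5, O3, C1, C2, with the double bond between C1 and C2, and C4 is now a stereocentre bearing the methyl group and the propyl chain.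

At 1.0 kcal/mol or less a gap counts as too close to call; the numbers compared are electronic energies in the gas phase; both levels use one set of geometries, optimised at B3LYP-D3(BJ)/def2-SVP; for either member a barrier is the height above the separated molecules. The methyl member comes to a barrier of 24.6 kcal/mol at M06-2X/def2-TZVP, the trifluoromethyl member to one of 22.5 kcal/mol; between the two lies a gap of 2.1 kcal/mol, the trifluoromethyl member being the lower. At ωB97M-V/def2-TZVP, the methyl member has a barrier of 24.1 kcal/mol and the trifluoromethyl member one of 22.1 kcal/mol; the gap is 2.0 kcal/mol, and the lower barrier is the trifluoromethyl member's. The barriers move by -0.5 kcal/mol for the methyl member and by -0.4 kcal/mol for the trifluoromethyl member between M06-2X/def2-TZVP and ωB97M-V/def2-TZVP: the gap (the trifluoromethyl member's barrier less the methyl member's) goes from -2.1 kcal/mol to -2.0 kcal/mol and so moves by 0.1 kcal/mol. With 566 pairs of 461 reactions of this class counted, 0.6 kcal/mol is the median size of a barrier's move and 0.2 kcal/mol that of a gap's; eight of ten gaps move by 0.5 kcal/mol or less; 259 of the pairs have a gap that is called at M06-2X/def2-TZVP: at ωB97M-V/def2-TZVP the order is kept in 251 of these, turned round in none and too close to call in 8; this pair is one of those counted. As for a further pair of this class, the gap at ωB97M-V/def2-TZVP is estimated as the gap at M06-2X/def2-TZVP, plus or minus 0.5 kcal/mol in eight cases of ten; against a gap's 0.2 kcal/mol, a barrier's own median move is 0.6 kcal/mol: twice as much or more; what is counted is what the change of level does to a pair's gap, not the error of either level. For this pair the gap's move is 0.1 kcal/mol: within the 0.5 kcal/mol that covers eight cases of ten; the order of the two holds, with the trifluoromethyl member the lower at M06-2X/def2-TZVP as at ωB97M-V/def2-TZVP.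

How often such an estimate holds was counted on some computed cases of the class; for further cases it may hold less often.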